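`C[BH-:9](C)[O+:4]=[CH:3]Cc1cccc(C(F)(F)F)c1`

Which bonds have to be made and broken between B9, H9 and C3 in `C[BH-:9](C)[O+:4]=[CH:3]Cc1cccc(C(F)(F)F)c1>>C[B:9](C)[O:4][CH2:3]Cc1cccc(C(F)(F)F)c1`?

The step drawn here, read from left to right, is a hydride shift from boron to carbon in the Lewis adduct of a borane and a carbonyl compound.

H9-C3 is the new bond and B9-H9 is lost. One hydrogen, H9, stands on B9 on the left side and on C3 on the right side. B9 and C3 are the two ends of one chain through O4, and H9 changes from one end of it to the other.

What is the molecule on the left? It is `C[BH-:9](C)[O+:4]=[CH:3]Cc1cccc(C(F)(F)F)c1`, a single molecule with two formal charges, the negative one on B9 and the positive one on O4, which cancel over the whole. Its borane part is dimethylborane: B9 carries two methyl groups beside H9, four bonds in all. Its carbonyl part is an aldehyde: C3 has a double bond to O4 and one hydrogen of its own.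

What else sits at C3? A methylene group, and that group leads to a benzene ring bearing a trifluoromethyl group in the meta position.

What is the molecule on the right? It is `C[B:9](C)[O:4][CH2:3]Cc1cccc(C(F)(F)F)c1`, again a single molecule, and neutral, with a formal charge on neither B9 nor O4. B9 has three bonds here. C3-O4 drops to a single bond. C3 has become a methylene carbon, with the former H9 as its second hydrogen, and O4 now belongs to an alkoxy group on boron.

A reaction energy here is the product side's energy less the reactant side's, taken between the reactant and the product, each at its lowest located minimum; the class is one in which one molecule becomes another; geometries, harmonic frequencies and energies are all computed at B3LYP-D3(BJ)/def2-SVP in the gas phase; free energies are for ideal gases at 298.15 K, each species at 1 atm.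

The electronic reaction energy of this step, -48.8 kcal/mol, becomes -44.8 kcal/mol in free energy: the correction amounts to +4.0 kcal/mol.

The number of molecules stays the same, so translation and nearly all rotation carry over: the entropy term alone comes to +1.7 kcal/mol; zero-point energy and thermal enthalpy make up the other +2.3 kcal/mol of the correction.

Leaving the class aside and counting all 14,077 computed steps in which one molecule becomes another, none larger than 26 non-hydrogen atoms, the middle one of the corrections is 0.0 kcal/mol; four in five stay between -1.7 kcal/mol and +2.8 kcal/mol; so a step of no known class is estimated by its electronic reaction energy unchanged, with 2.8 kcal/mol as the margin.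

In this one class 253 steps are counted: median correction +2.8 kcal/mol, four fifths of them between +1.7 kcal/mol and +3.7 kcal/mol; this step lies over that range.

Knowing the class sharpens the estimate: add 2.8 kcal/mol to the electronic reaction energy of a further step to reach the one in free energy, margin 1.1 kcal/mol, that range's farthest reach from its median; it is the correction's spread that the margin measures: how accurate the reaction energy is at this level is another matter.

Worked on this step, the rule by the count of molecules keeps -48.8 kcal/mol; computed: -44.8 kcal/mol; 4.0 kcal/mol apart, outside the count's margin of 2.8 kcal/mol.

By the class's rule the estimate is -48.8 kcal/mol plus 2.8 kcal/mol, or -46.0 kcal/mol: a gap of 1.2 kcal/mol to the computed -44.8 kcal/mol, outside that rule's margin of 1.1 kcal/mol; here the class's rule comes nearer.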